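Notes to self on one change. Two cycloadditions of propyne, `C#CC`, with a substituted pyrone ring, and the pair differs in one group only. The trifluoromethyl member as drawn: `O=c1o[c:6](C(F)(F)F)[cH:3][cH:5][cH:7]1.C[C:8]#[CH:4]>>C[C:8]1=[CH:4][C@:6]2(C(F)(F)F)OC(=O)[C@H:7]1[CH:5]=[CH:3]2`. The phenyl member as drawn: `O=c1o[c:6](-c2ccccc2)[cH:3][cH:5][cH:7]1.C[C:8]#[CH:4]>>C[C:8]1=[CH:4][C@:6]2(c3ccccc3)OC(=O)[C@H:7]1[CH:5]=[CH:3]2`. Reading the labels: the ring oxygen sits between the lactone carbonyl carbon and C6, and C6 carries the varied group directly. C7 is bonded to the carbonyl carbon and carries a hydrogen. On the alkyne, C8 bears the methyl group and C4 bears a hydrogen. The new bonds are C7-C8 and C6-C4, so the varied group stands on an atom that gains a bond. Inside the ring, C5-C3 rises to a double bond, while C7-C5 and C3-C6 drop to single bonds; on the alkyne, C4-C8 drops from a triple to a double bond.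

The forecaster reasoned that the empty orbital of the pyrone would meet the filled orbital of propyne. It reasoned that anything pulling that empty orbital down should bring the barrier down. The forecaster expected the trifluoromethyl group to pull the orbital down and to make C6 more electrophilic. It mistakenly expected the phenyl group to nudge that orbital upward, whereas a conjugated phenyl tends to lower it relative to the unsubstituted pyrone. The forecaster thought that the conjugation of phenyl with the flat ring would be largely cut as C6 rehybridizes, and that this loss would add to the cost of reaching the transition state. The forecaster concluded that the trifluoromethyl member would have the lower barrier. It guessed a figure for the gap as well.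

Energies are given in electronic energy at ωB97M-V/def2-TZVP//B3LYP-D3(BJ)/def2-SVP in the gas phase, unless something else is named, and a barrier is counted from the separated molecules. The blind forecast that the trifluoromethyl member would have the lower barrier holds: the barrier in electronic energy above the separated molecules at ωB97M-V/def2-TZVP//B3LYP-D3(BJ)/def2-SVP in the gas phase for the phenyl member, 23.7 kcal/mol, is higher than that for the trifluoromethyl member, 22.1 kcal/mol. As for the size, the blind forecast of 2.5 kcal/mol for the gap by which the trifluoromethyl member would lie below the other, both barriers taken in electronic energy above the separated molecules at ωB97M-V/def2-TZVP//B3LYP-D3(BJ)/def2-SVP in the gas phase, came out 0.9 kcal/mol too large, which counts as a hit. Between the two members, the barrier in electronic energy above the separated molecules at ωB97M-V/def2-TZVP//B3LYP-D3(BJ)/def2-SVP in the gas phase of the phenyl member lies 1.6 kcal/mol above that of the trifluoromethyl member. Beside that stands the second pair of barriers: the barrier in electronic energy above the separated molecules at B3LYP-D3(BJ)/def2-SVP in the gas phase for the trifluoromethyl member, 18.1 kcal/mol, is lower than that for the phenyl member, 20.9 kcal/mol.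

Now the transition states. The varied group stands on C6. The bond to look at next is C6-C4. Across the pair, C6-C4 at the transition state of the phenyl member, 2.16 Å, is longer than that bond at the transition state of the trifluoromethyl member, 2.11 Å. The other forming bond is C7-C8, at the other terminus of the ring. For that bond, C7-C8 at the transition state of the phenyl member, 2.23 Å, is shorter than that bond at the transition state of the trifluoromethyl member, 2.37 Å. Read inside each member, C6-C4 at the transition state of the trifluoromethyl member, 2.11 Å, is shorter than C7-C8, 2.37 Å, and C6-C4 at the transition state of the phenyl member, 2.16 Å, is shorter than C7-C8, 2.23 Å.

Next, how far the two bonds have come. The bond orders are of Wiberg's kind, in the IAO basis, at B3LYP-D3(BJ)/def2-SVP. The mean share of their change in bond order that the two forming bonds have made at the transition state of the trifluoromethyl member, 34%, and that at the transition state of the phenyl member, 36%, are about the same. Along the path, the transition state is early in both members. How evenly do the two bonds change? The synchronicity at the transition state of the phenyl member, 0.95, is larger than that at the transition state of the trifluoromethyl member, 0.83. Then the far end of the step, the product: the reaction energy in electronic energy between the separate, relaxed molecules of the two sides at ωB97M-V/def2-TZVP//B3LYP-D3(BJ)/def2-SVP in the gas phase for the trifluoromethyl member, -41.4 kcal/mol, is lower than that for the phenyl member, -35.4 kcal/mol.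

Does the C7-C8 distance at the transition state go along with the barrier in this pair?

In this pair the lower barrier in electronic energy above the separated molecules at ωB97M-V/def2-TZVP//B3LYP-D3(BJ)/def2-SVP in the gas phase goes with the longer C7-C8 distance at the transition state.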